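In the five-membered ring of `COC(=O)[C:6]1=[CH:7]C[CH:4]=[CH:5]1` the ester group stands on C6, which is bonded to C7 and to C5. C7 and C4, the two ends of the diene unit, each carry one hydrogen and no other substituent, and the ring's methylene carbon links them. C7 thus sits directly next to the ester-bearing carbon, and C4 lies two bonds away from it. In `c1coc([CH:2]=[O:8])n1` the carbonyl carbon C2 carries one hydrogen and the oxazole ring, attached at the ring carbon between oxygen and nitrogen, and O8 is the carbonyl oxygen. The step as drawn is `COC(=O)[C:6]1=[CH:7]C[CH:4]=[CH:5]1.c1coc([CH:2]=[O:8])n1>>COC(=O)[C:6]1=[CH:5][C@@H:4]2C[C@H:7]1[C@H:2](c1ncco1)[O:8]2`. As drawn, from left to right, this step is a hetero-Diels-Alder reaction of a diene with a heterodienophile. Two bonds form: C7-C2 and C4-O8. C2-O8 drops to a single bond, C7-C6 and C5-C4 drop to single bonds, and C6-C5 rises to a double bond. The ester group therefore ends up on a carbon of the new double bond, the oxazole ring stays on C2, and the methylene carbon becomes a one-atom bridge between C4 and C7.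

The saddle point and the minima on both sides were optimised at B3LYP-D3(BJ)/def2-SVP in the gas phase, and every other level below is a single point on those geometries. At the saddle point the reacting atoms form a ring of six atoms, and its shape is endo. How high does this saddle point lie, how far does that number differ from level to level, and what reaction energy goes with it at each level? Unless something else is named, an energy here is an electronic energy at B3LYP-D3(BJ)/def2-SVP in the gas phase and a barrier is counted from the separated molecules.

Four other levels stand beside the level of the geometry, and the shifts come ahead of the barriers. In the calculation, set against B3LYP-D3(BJ)/def2-SVP, B3LYP/6-31G(d)//B3LYP-D3(BJ)/def2-SVP raises the barrier, counted from the separated molecules, by 9.8 kcal/mol; both barriers are in electronic energy in the gas phase. Next in the series, set against B3LYP-D3(BJ)/def2-SVP, B3LYP-D3(BJ)/def2-TZVP//B3LYP-D3(BJ)/def2-SVP raises the barrier, counted from the separated molecules, by 4.8 kcal/mol; both barriers are in electronic energy in the gas phase. Third, set against B3LYP-D3(BJ)/def2-SVP, M06-2X/6-311+G(d,p)//B3LYP-D3(BJ)/def2-SVP raises the barrier, counted from the separated molecules, by 2.7 kcal/mol; both barriers are in electronic energy in the gas phase. Fourth, set against B3LYP-D3(BJ)/def2-SVP, ωB97X-D/def2-TZVP//B3LYP-D3(BJ)/def2-SVP raises the barrier, counted from the separated molecules, by 6.8 kcal/mol; both barriers are in electronic energy in the gas phase.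

Now the barriers themselves, level by level. In the calculation, the barrier in electronic energy above the separated molecules in the gas phase, always with the saddle point and the minima on both sides as optimised at B3LYP-D3(BJ)/def2-SVP, comes to 12.9 kcal/mol at B3LYP-D3(BJ)/def2-SVP, 22.7 kcal/mol at B3LYP/6-31G(d), 17.7 kcal/mol at B3LYP-D3(BJ)/def2-TZVP, 15.6 kcal/mol at M06-2X/6-311+G(d,p) and 19.7 kcal/mol at ωB97X-D/def2-TZVP.

What remains is the energy of the product against the reactants. The calculation gives a -11.0 kcal/mol reaction energy at B3LYP-D3(BJ)/def2-SVP in the gas phase, in electronic energy, between the separate, relaxed molecules of the two sides. Beside it stand a -2.0 kcal/mol reaction energy at B3LYP/6-31G(d)//B3LYP-D3(BJ)/def2-SVP in the gas phase, in electronic energy, between the separate, relaxed molecules of the two sides and a -4.0 kcal/mol reaction energy at B3LYP-D3(BJ)/def2-TZVP//B3LYP-D3(BJ)/def2-SVP in the gas phase, in electronic energy, between the separate, relaxed molecules of the two sides. The remaining two single points give a -13.9 kcal/mol reaction energy at M06-2X/6-311+G(d,p)//B3LYP-D3(BJ)/def2-SVP in the gas phase, in electronic energy, between the separate, relaxed molecules of the two sides and a -10.0 kcal/mol reaction energy at ωB97X-D/def2-TZVP//B3LYP-D3(BJ)/def2-SVP in the gas phase, in electronic energy, between the separate, relaxed molecules of the two sides.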